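`[CH2:9]=[N+:5]=[N-:2].CC(C)[C:4]#[C:3]C`

I begin on the atoms themselves. The alkyne carbon C3 carries a methyl group. The other alkyne carbon, C4, carries an isopropyl group. The second molecule has a bare methylene end at C9, joined to the central nitrogen N5, with the terminal nitrogen N2 beyond it. Written out, the step is `[CH2:9]=[N+:5]=[N-:2].CC(C)[C:4]#[C:3]C>>CC(C)[C:4]1=[C:3](C)[CH2:9][N:5]=[N:2]1`. As drawn, from left to right, this step is a 1,3-dipolar cycloaddition of a diazo compound to an alkyne. I read the new connections off the drawing. C9-C3 forms. N2-C4 forms. The product ring has five atoms: C9, C3, C4, N2 and N5.

What should this cost? The forecaster reasoned that both new bonds would form in one step. It reasoned that neither alkyl group would withdraw electrons from the alkyne. The attack of the dipole carbon should therefore be sluggish. The forecaster reasoned that N2 would have to come close to C4 and that the branched group there would push the barrier up. As for the energy released, the forecaster reasoned that two pi bonds would be traded for two sigma bonds. It expected the diazo group to shed its unfavourable charge separation. It expected the alkyl groups to add little to that gain.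

Now the height of the climb. Unless something else is named, an energy here is an electronic energy at ωB97M-V/def2-TZVP on geometries from B3LYP-D3(BJ)/def2-SVP in the gas phase and a barrier is counted from the separated molecules. The calculation gives a 19.4 kcal/mol barrier above the separated molecules, in electronic energy at ωB97M-V/def2-TZVP//B3LYP-D3(BJ)/def2-SVP in the gas phase. The blind forecast of 22.0 kcal/mol for the barrier in electronic energy above the separated molecules at ωB97M-V/def2-TZVP//B3LYP-D3(BJ)/def2-SVP in the gas phase lies 2.6 kcal/mol over the calculated value.

Next I keep the geometries and change the method. On the geometries optimised at B3LYP-D3(BJ)/def2-SVP, the saddle point's and those of the minima on both sides, the barrier in electronic energy above the separated molecules in the gas phase comes to 16.1 kcal/mol at B3LYP-D3(BJ)/def2-SVP, 14.3 kcal/mol at B3LYP-D3(BJ)/6-31G(d), 18.2 kcal/mol at B3LYP-D3(BJ)/def2-TZVP, 19.1 kcal/mol at M06-2X/6-311+G(d,p) and 19.4 kcal/mol at ωB97M-V/def2-TZVP. I take the shifts in turn. Set against B3LYP-D3(BJ)/def2-SVP, B3LYP-D3(BJ)/6-31G(d)//B3LYP-D3(BJ)/def2-SVP lowers the barrier, counted from the separated molecules, by 1.8 kcal/mol; both barriers are in electronic energy in the gas phase. Then, set against B3LYP-D3(BJ)/def2-SVP, B3LYP-D3(BJ)/def2-TZVP//B3LYP-D3(BJ)/def2-SVP raises the barrier, counted from the separated molecules, by 2.1 kcal/mol; both barriers are in electronic energy in the gas phase. Last of the three, set against B3LYP-D3(BJ)/def2-SVP, M06-2X/6-311+G(d,p)//B3LYP-D3(BJ)/def2-SVP raises the barrier, counted from the separated molecules, by 3.0 kcal/mol; both barriers are in electronic energy in the gas phase.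

The medium comes now. Going from the gas phase to a conductor-like polarizable continuum model of acetonitrile at B3LYP-D3(BJ)/def2-SVP, in electronic energy, raises the barrier, counted from the separated molecules, by 1.5 kcal/mol. I keep the solvent and switch the model: going from the gas phase to the SMD (solvation model based on density) continuum model of acetonitrile at B3LYP-D3(BJ)/def2-SVP, in electronic energy, moves the barrier, counted from the separated molecules, by 0.8 kcal/mol: the two values count as about the same. Then I change the solvent: going from the gas phase to a conductor-like polarizable continuum model of toluene at B3LYP-D3(BJ)/def2-SVP, in electronic energy, moves the barrier, counted from the separated molecules, by 0.9 kcal/mol: the two values count as about the same. One more switch of model: going from the gas phase to the SMD (solvation model based on density) continuum model of toluene at B3LYP-D3(BJ)/def2-SVP, in electronic energy, moves the barrier, counted from the separated molecules, by 0.4 kcal/mol: the two values count as about the same.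

Where does the step lead? The path ends with a reaction energy that comes to -50.7 kcal/mol between the minima at the two ends of the path, in electronic energy at ωB97M-V/def2-TZVP//B3LYP-D3(BJ)/def2-SVP in the gas phase. The same path shows a reaction energy that comes to -47.1 kcal/mol between the minima at the two ends of the path, in electronic energy at B3LYP-D3(BJ)/def2-SVP in the gas phase. The two sides show a reaction energy that comes to -56.3 kcal/mol between the separate, relaxed molecules of the two sides, in electronic energy at ωB97M-V/def2-TZVP//B3LYP-D3(BJ)/def2-SVP in the gas phase. The blind forecast of -50.0 kcal/mol for the reaction energy in electronic energy between the separate, relaxed molecules of the two sides at ωB97M-V/def2-TZVP//B3LYP-D3(BJ)/def2-SVP in the gas phase lies 6.3 kcal/mol over the calculated value.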